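Which bonds have to be made in `Clc1ccc([C:1]#[N+:4][S-:5])cc1.c1coc([C:6]#[CH:3])n1>>Clc1ccc(-[c:1]2[n:4][s:5][cH:3][c:6]2-c2ncco2)cc1`, and how high is the barrier of this step?

Two bonds have to be made: C1-C6 and S5-C3. Two bonds that are drawn as triple bonds in the reactants, C1-N4 and C6-C3, end up inside a new ring. As drawn, from left to right, this step is a 1,3-dipolar cycloaddition of a nitrile sulfide to an alkyne.

Take the two molecules in turn. The nitrile sulfide `[S-:5][N+:4]#[C:1]c1ccc(Cl)cc1` holds a chain of three atoms: C1, N4 and S5. C1 is joined to N4 by a triple bond, and N4 is joined to S5 by a single bond. N4 carries a formal positive charge, and S5 carries a formal negative charge and has N4 as its one neighbour. Beyond the chain, C1 bears a benzene ring with a chlorine atom para to C1.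

The alkyne `[CH:3]#[C:6]c1ncco1` has its triple bond between C6 and C3, and it is a terminal alkyne: C3 bears one hydrogen. C6 bears an oxazole ring, a five-membered ring with one oxygen and one nitrogen, attached through the ring carbon that lies between those two atoms.

As drawn, the two ends of the chain meet the two alkyne carbons: C1 pairs with C6, and S5 pairs with C3. The product `Clc1ccc(-[c:1]2[n:4][s:5][cH:3][c:6]2-c2ncco2)cc1` has a new five-membered ring of C1, N4, S5, C3 and C6, and the formal charges are gone. In it S5 is bonded to N4 and C3, C1 keeps the chlorophenyl group, C6 keeps the oxazole ring, and C3 keeps its hydrogen.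

Counted from the separated molecules: electronic energies, gas phase, geometries from B3LYP-D3(BJ)/def2-SVP throughout. Between B3LYP/def2-SVP and B3LYP-D3(BJ)/def2-SVP this step's barrier moves by -11.4 kcal/mol: from 15.4 kcal/mol to 4.0 kcal/mol. The 298 steps of its class computed alike show -8.1 kcal/mol in the median for that change, eight of ten between -10.0 kcal/mol and -6.1 kcal/mol: this step lies under the lower end of that span. A next step of this class computed alike: its barrier at B3LYP/def2-SVP plus the class's median, give or take 2.0 kcal/mol, is what to expect at B3LYP-D3(BJ)/def2-SVP: it held in eight of ten or more of these steps. This step's own sum, 7.3 kcal/mol, misses its barrier at B3LYP-D3(BJ)/def2-SVP by 3.3 kcal/mol: more than the allowance.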